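`C[C:4]#[C:2]C.C[BH:9]C`

Note to self, start with what sits where. C2 and C4 of `CC#CC` each carry one methyl group, so both ends of the triple bond look alike. B9 of `C[BH:9]C` carries two methyl groups and H9. The step as drawn: `C[C:4]#[C:2]C.C[BH:9]C>>C/[C:4](=[CH:2]\C)[B:9](C)C`. In `C/[CH:2]=[C:4](\C)[B:9](C)C`, C4 carries boron and its methyl group, C2 carries the former H9 and its methyl group, and C4-C2 is drawn double. Two bonds form, C4-B9 and C2-H9, and one breaks, B9-H9.

As drawn, from left to right, this step is a hydroboration of an alkyne by a free monomeric borane, boron and hydrogen adding to one side over four centres.

What should happen, from the structures alone? The forecaster pictured boron as the electron-poor centre. It reasoned that the empty orbital on boron would engage the pi bond first. That should build positive character at the remote carbon C2, and the hydrogen would then slide from B9 to C2. So C4-B9 was expected to change before C2-H9 along the path. The forecaster concluded that the path should run in one stage through a single saddle with no intermediate. It judged that the transition state should be early because the addition should release a great deal of energy. It also argued that boron should already hold the alkyne in the complex. The forecaster reasoned that the methyl groups on the two partners would raise the barrier above that of simple boranes.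

Now to the calculation. By bond order is meant the Wiberg bond order in the IAO basis, by charge the IAO charge. Energies are given in electronic energy at B3LYP-D3(BJ)/def2-SVP in the gas phase, unless something else is named, and a barrier is counted from the complex of the two partners.

Where does the transition state lie? The transition state comes at 32% of the stretch of the path in which the bonds change. Look at C4-B9, C2-H9 and B9-H9 there: 32% into the stretch of the path in which the bonds change, the electronic energy at B3LYP-D3(BJ)/def2-SVP in the gas phase stands at 5.7 kcal/mol above the complex of the two partners; C4-B9 is 1.73 Å long (bond order 0.60), C2-H9 is 1.74 Å long (0.16), B9-H9 is 1.26 Å long (0.71). The blind forecast that the transition state would be early holds: the three forming and breaking bonds have made 32% of their change in bond order at the transition state, on average: by that measure (under 40% early, over 60% late) it is early; where it lies on the way, in per cent of the stretch, is another measure.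

For the climb to that saddle, the calculation gives a 6.4 kcal/mol barrier in electronic energy above the complex of the two partners at ωB97M-V/def2-TZVP//B3LYP-D3(BJ)/def2-SVP in the gas phase. The path's own barrier comes out as a 5.7 kcal/mol barrier in electronic energy above the complex of the two partners at B3LYP-D3(BJ)/def2-SVP in the gas phase. The blind forecast of 10.0 kcal/mol for the barrier in electronic energy above the complex of the two partners at B3LYP-D3(BJ)/def2-SVP in the gas phase lies 4.3 kcal/mol over the calculated value.

Do the bonds change together or one after the other? The blind forecast that the path would run in one stage holds: along the path the bonds change in one stage. On the sequence: the forecast that C4-B9 would change before C2-H9 along the path has the numbers leaning in its favour: they put C4-B9 ahead, though not by enough on every measure for a firm call. C4-B9 is further along than C2-H9 at the transition state, and at the transition state, C4-B9 is further along than B9-H9.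

Next stop for C4-B9, C2-H9 and B9-H9: 98% into the stretch of the path in which the bonds change, the electronic energy at B3LYP-D3(BJ)/def2-SVP in the gas phase stands at 28.8 kcal/mol below the complex of the two partners; C4-B9 is 1.57 Å long (bond order 0.95), C2-H9 is 1.11 Å long (0.91), B9-H9 is 2.19 Å long (0.03).

The point at 98% of that stretch is not the path's end: its energy stands 12.4 kcal/mol above the minimum at the product end of the path. The calculation finds a reaction energy in electronic energy between the minima at the two ends of the path at B3LYP-D3(BJ)/def2-SVP in the gas phase that comes to -41.2 kcal/mol.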